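Notes on one substituent swap. The drawn reactions are `CC(C)/[CH:5]=[N+:6](/C)[CH2-:3].OC[C:1]#[CH:8]>>CC(C)[C@@H:5]1[N:6](C)[CH2:3][CH:8]=[C:1]1CO` for the isopropyl member and `C/[N+:6]([CH2-:3])=[CH:5]/[C:7](C)=O.OC[C:1]#[CH:8]>>C[N:6]1[CH2:3][CH:8]=[C:1](CO)[C@@H:5]1[C:7](C)=O` for the acetyl member. In both, N6 carries the formal positive charge and a methyl group, C3 is a methylene end with the formal negative charge, and C5 is double-bonded to N6 and holds the group that varies. The alkyne `[CH:8]#[C:1]CO` has a hydroxymethyl group on C1 and a hydrogen on C8. Two bonds form, C5-C1 and C3-C8, and a ring of five atoms closes. The varied group stands directly on C5, an atom that gains a bond in this step. In the acetyl member, the atom attached to C5 is the carbonyl carbon C7.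

From these structures one would expect the ylide to give electrons and the alkyne, with only its hydroxymethyl group, to take them. The forecaster reasoned that the acetyl group would draw electron density out of the ylide onto the carbonyl oxygen. That should stabilize the separated ylide and lower its filled orbital. The forecaster thought that part of this conjugation would be lost as C5 pyramidalized. The isopropyl group was thought to leave the ylide unstabilized and more nucleophilic. The forecaster concluded that the isopropyl member would have the lower barrier and guessed the size of the gap.

The level is ωB97M-V/def2-TZVP//B3LYP-D3(BJ)/def2-SVP in the gas phase, the energies are given in electronic energy and a barrier is counted from the separated molecules, unless something else is named. On direction, the blind forecast that the isopropyl member would have the lower barrier holds: the barrier in electronic energy above the separated molecules at ωB97M-V/def2-TZVP//B3LYP-D3(BJ)/def2-SVP in the gas phase for the acetyl member, 4.5 kcal/mol, is higher than that for the isopropyl member, -0.4 kcal/mol. On size, the blind forecast of 3.0 kcal/mol for the gap by which the isopropyl member would lie below the other, both barriers taken in electronic energy above the separated molecules at ωB97M-V/def2-TZVP//B3LYP-D3(BJ)/def2-SVP in the gas phase, came out 1.9 kcal/mol too small, which counts as a hit. Across the pair, the barrier in electronic energy above the separated molecules at ωB97M-V/def2-TZVP//B3LYP-D3(BJ)/def2-SVP in the gas phase of the isopropyl member lies 4.9 kcal/mol below that of the acetyl member.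

Now the transition states. By bond order is meant the Wiberg bond order in the IAO basis, at B3LYP-D3(BJ)/def2-SVP. The group stands on C5. Look at C5-C1 now. The share of its change in bond order that C5-C1 has made at the transition state of the acetyl member, 18%, and that at the transition state of the isopropyl member, 16%, are about the same. Then C3-C8, at the methylene end of the ylide: the share of its change in bond order that C3-C8 has made at the transition state of the isopropyl member, 20%, is smaller than that at the transition state of the acetyl member, 29%. Per member, the two forming bonds have made 23% of their change in bond order on average at the transition state of the acetyl member, and the two forming bonds have made 18% of their change in bond order on average at the transition state of the isopropyl member. Inside the isopropyl member, C3-C8 and C5-C1 are about equally far along at the transition state of the isopropyl member. How evenly do the two bonds change? The synchronicity at the transition state of the isopropyl member, 0.90, is larger than that at the transition state of the acetyl member, 0.76. The acetyl transition state is s-cis: the carbonyl oxygen lies on the same side of its bond to C5 as the double bond C5-N6. As for the place on the path, the transition state is early in both members.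

At the end of the step stands the ring product, and here the reaction energy in electronic energy between the separate, relaxed molecules of the two sides at ωB97M-V/def2-TZVP//B3LYP-D3(BJ)/def2-SVP in the gas phase for the isopropyl member, -88.6 kcal/mol, is lower than that for the acetyl member, -75.7 kcal/mol. To close, a second pair of barriers: the barrier in electronic energy above the separated molecules at B3LYP-D3(BJ)/def2-SVP in the gas phase for the acetyl member, 1.0 kcal/mol, is higher than that for the isopropyl member, -3.3 kcal/mol.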